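`Br[c:1]1[n:9][n:11][cH:5][n:2][n:10]1.C[C:4]#[CH:7]>>C[C:4]1=[CH:7][C@H:5]2[N:11]=[N:9][C@:1]1(Br)[N:10]=[N:2]2`

`Br[c:1]1[n:9][n:11][cH:5][n:2][n:10]1.[CH:4]#[CH:7]>>Br[C@@:1]12[N:9]=[N:11][C@@H:5]([N:2]=[N:10]1)[CH:7]=[CH:4]2`

Taken from left to right as drawn, each of the two reactions is a Diels-Alder reaction of an azine with an alkyne.

Both reactions have the same ring on the left-hand side: six atoms, four of them nitrogen and two carbon, with C1 bearing bromine and C5 bearing hydrogen; N9 and N11 are bonded to each other on one side of the ring, N10 and N2 on the other. Its partner on that side is an alkyne with the triple bond C4-C7: propyne in the methyl member, ethyne in the hydrogen member. The right-hand side of each reaction is one bicyclic molecule, in which C1 and C5 are the bridgeheads, joined by three bridges of two atoms each: N9 and N11, N10 and N2, C4 and C7. It has two bonds that the left-hand side lacks, C1-C4 and C5-C7, and no bonded pair of atoms comes apart. C1-N9, C1-N10, N2-C5 and N11-C5 drop to single bonds, N9-N11 and N10-N2 rise to double bonds, and C4-C7 is a double bond on the right-hand side. The one group changed is the group on C4: a methyl group in the methyl member, a hydrogen atom in the hydrogen member. On both sides it stands on an atom whose bonds change: on the left-hand side at one end of the triple bond, on the right-hand side at one end of the double bond, on the carbon bonded to C1.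

Reaction energies are ranked with their signs, the more negative being the lower, and not ranked at 1.0 kcal/mol or less apart; neither the kind of energy nor the level changes: each number is an electronic reaction energy at B3LYP-D3(BJ)/def2-SVP; structures are not part of the comparison: reactants and products are the gas-phase ones in both media; one definition serves both members: right-hand side less left-hand side, taken between the separate, relaxed molecules of the two sides.

The methyl member's reaction energy in the gas phase amounts to -39.8 kcal/mol, the hydrogen member's to -41.7 kcal/mol; the two differ by 1.9 kcal/mol, with the hydrogen member the lower.

In a conductor-like polarizable continuum model of toluene the reaction energy of the methyl member is -37.9 kcal/mol and that of the hydrogen member -39.7 kcal/mol; the difference comes to 1.8 kcal/mol, and the lower value belongs to the hydrogen member.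

Run the hydrogen member's reaction forwards and the methyl member's backwards, on paper: the energy of that exchange is the hydrogen member's reaction energy less the methyl member's.

Putting the conductor-like model of toluene in place of the gas phase shifts the methyl member's reaction energy by +1.9 kcal/mol and the hydrogen member's by +2.0 kcal/mol: the difference goes from -1.9 kcal/mol to -1.8 kcal/mol, a change of 0.1 kcal/mol.

In this class, where 100 pairs of 84 reactions are counted, the median sizes are 1.9 kcal/mol for the shift of a reaction energy and 0.2 kcal/mol for the change of a difference; in eight pairs out of ten the change stays at 0.4 kcal/mol or less; for the 82 pairs that can be ranked in the gas phase, the ranking in the conductor-like model of toluene is the same in 78, reversed in none and too close to call in 4; this pair was itself counted for the class.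

For one more pair from the class, the difference in the conductor-like model of toluene can be put equal to the one in the gas phase, a rule that is off by 0.4 kcal/mol or less eight times out of ten; of the 82 ranked pairs the ranking survives in 78; one reaction energy alone shifts by 1.9 kcal/mol in the median, at least double the 0.2 kcal/mol of a difference; whether the continuum model is right in itself, these counts do not say.

The rule, applied to this pair, misses by 0.1 kcal/mol, within the 0.4 kcal/mol allowed; and the hydrogen member keeps the lower reaction energy from the gas phase to the conductor-like model of toluene.

How often such an estimate holds was counted on some computed cases of the class; for further cases it may hold less often.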